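`CC[C:1]#[N+:8][CH2-:2].CC[CH:4]=[C:6](C)C`

Question: what does exchanging the ethyl group on C4 for a trifluoromethyl group do to the barrier and to the transition state of this ring formation?

Answer: the ethyl member is drawn as `CC[C:1]#[N+:8][CH2-:2].CC[CH:4]=[C:6](C)C>>CC[C:1]1=[N:8][CH2:2][C:6](C)(C)[C@H:4]1CC` and the trifluoromethyl member as `CC[C:1]#[N+:8][CH2-:2].C[C:6](C)=[CH:4]C(F)(F)F>>CC[C:1]1=[N:8][CH2:2][C:6](C)(C)[C@H:4]1C(F)(F)F`. In both, C1 is joined to N8 by a triple bond and bears an ethyl group, and C2 is the methylene end on N8. C6 bears two methyl groups, while C4 bears one hydrogen and the varied group. The change therefore sits directly on an atom that gains a bond. Two bonds form, C1-C4 and C2-C6, while C1-N8 drops to a double bond and C4-C6 drops to a single bond, so a five-membered ring closes through C1, N8, C2, C6 and C4.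

The forecaster pictured the dipole as a nucleophile that would seek an electron-poor double bond. An ethyl group on C4 was expected to make the double bond slightly richer and to weaken the key interaction. A trifluoromethyl group should do the opposite through its inductive pull. The forecaster concluded that this electronic effect would decide the matter, and it expected the trifluoromethyl member to have the lower barrier by a clear gap.

Here the level is ωB97M-V/def2-TZVP//B3LYP-D3(BJ)/def2-SVP in the gas phase, energies are told in electronic energy and a barrier is measured from the separated molecules, save where something else is named. As to the two barriers, the blind forecast that the trifluoromethyl member would have the lower barrier holds: the barrier in electronic energy above the separated molecules at ωB97M-V/def2-TZVP//B3LYP-D3(BJ)/def2-SVP in the gas phase for the trifluoromethyl member, 4.5 kcal/mol, is lower than that for the ethyl member, 10.3 kcal/mol. The blind forecast of 4.0 kcal/mol for the gap by which the trifluoromethyl member would lie below the other, both barriers taken in electronic energy above the separated molecules at ωB97M-V/def2-TZVP//B3LYP-D3(BJ)/def2-SVP in the gas phase, came out 1.8 kcal/mol too small, which counts as a hit. In the calculation, the barrier in electronic energy above the separated molecules at ωB97M-V/def2-TZVP//B3LYP-D3(BJ)/def2-SVP in the gas phase of the ethyl member lies 5.8 kcal/mol above that of the trifluoromethyl member.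

The varied group stands on C4, and the bond to ask about now is C1-C4. For this bond, C1-C4 at the transition state of the trifluoromethyl member, 2.45 Å, is longer than that bond at the transition state of the ethyl member, 2.40 Å. Within one member the two forming bonds can be set side by side: C2-C6 at the transition state of the trifluoromethyl member, 2.51 Å, is longer than C1-C4, 2.45 Å, and C1-C4 at the transition state of the ethyl member, 2.40 Å, is shorter than C2-C6, 2.51 Å.

The next question is how far the bonds have come. By bond order is meant the Wiberg bond order in the IAO basis, at B3LYP-D3(BJ)/def2-SVP. The two members are about the same in the C2-C6 distance and the mean share of their change in bond order that the two forming bonds have made, all at the transition state. Bond by bond, at the transition state of the trifluoromethyl member, C2-C6 and C1-C4 are about equally far along, and C1-C4 and C2-C6 are about equally far along at the transition state of the ethyl member. The synchronicity tells how evenly the two forming bonds change: the synchronicity at the transition state of the trifluoromethyl member, 0.92, is smaller than that at the transition state of the ethyl member, 0.98. The transition state is early in both members.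

The step ends in the ring compounds `CCC1=NCC(C)(C)[C@H]1CC` and `CCC1=NCC(C)(C)[C@H]1C(F)(F)F`, and the reaction energy in electronic energy between the separate, relaxed molecules of the two sides at ωB97M-V/def2-TZVP//B3LYP-D3(BJ)/def2-SVP in the gas phase for the trifluoromethyl member, -77.4 kcal/mol, is lower than that for the ethyl member, -76.3 kcal/mol. Finally, the barrier in electronic energy above the separated molecules at B3LYP-D3(BJ)/def2-SVP in the gas phase for the trifluoromethyl member, 0.5 kcal/mol, is lower than that for the ethyl member, 7.2 kcal/mol.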